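What do the four paths share, and what has to be known to tell them apart? All four start from the same two molecules, the diene `C[C:3]1=[CH:5]C[CH:2]=[CH:9]1` and the aldehyde `C[CH:1]=[O:6]`. In each path the reacting atoms form a ring of six atoms at the transition state, two bonds form, and the carbon-oxygen double bond C1-O6 drops to a single bond. Inside the diene C3-C5 and C2-C9 drop to single bonds, and C3-C9 rises to a double bond.

The fork is a matter of which end of the aldehyde meets which end of the diene. C5 is the diene end next to the methyl-bearing C3, and C2 is the other end. On the two meta paths C5-C1 forms and C2-O6 forms. On the two para paths the aldehyde is turned round: C2-C1 forms and C5-O6 forms. Each of these pairings comes in an endo and an exo version. The products are `CC1=C[C@@H]2C[C@H]1[C@H](C)O2` for endo meta, `CC1=C[C@H]2C[C@@H]1[C@H](C)O2` for exo meta, `CC1=C[C@H]2C[C@@H]1O[C@@H]2C` for exo para and `CC1=C[C@@H]2C[C@H]1O[C@@H]2C` for endo para.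

Three things are open. How long are the new bonds at each saddle point? Which of the two has come further? How high is each barrier from the common zero?

Take the geometry of each path in turn. The optimised endo meta structure has C5-C1 at 1.97 Å and C2-O6 at 2.07 Å at the transition state of the endo meta path. Its exo counterpart shows C5-C1 at 1.95 Å and C2-O6 at 2.13 Å at the transition state of the exo meta path. With the aldehyde turned round, the exo para saddle point has C2-C1 at 1.98 Å and C5-O6 at 2.08 Å at the transition state of the exo para path. The endo para one has C2-C1 at 1.98 Å and C5-O6 at 2.06 Å at the transition state of the endo para path.

A length alone does not say how far a bond has come, and carbon-carbon and carbon-oxygen distances are not read on one scale. A bond order is needed, and its definition has to be fixed: the bond orders are of Wiberg's kind, in the IAO basis, at B3LYP-D3(BJ)/def2-SVP. On the endo meta path, on average the two forming bonds stand at 45% of their change in bond order at the transition state of the endo meta path, and C5-C1 is further along than C2-O6 at the transition state of the endo meta path. The same structure comes with a synchronicity of 0.81 at the transition state of the endo meta path. For exo meta, on average the two forming bonds stand at 44% of their change in bond order at the transition state of the exo meta path, and at the transition state of the exo meta path, C2-O6 is less advanced than C5-C1. The measure of evenness there is a synchronicity of 0.76 at the transition state of the exo meta path. On the para side the calculation returns a synchronicity of 0.81 at the transition state of the exo para path and a synchronicity of 0.83 at the transition state of the endo para path. Where along the way does each saddle point stand? By the bond orders, the transition state is central in all four paths.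

Now the heights, and with them the question of what kind of energy is meant. The convention is this: unless something else is named, an energy here is an electronic energy at ωB97M-V/def2-TZVP on geometries from B3LYP-D3(BJ)/def2-SVP in the gas phase, and a barrier is counted from the separated molecules. The endo meta path has a barrier on the endo meta path of 20.4 kcal/mol in electronic energy above the separated molecules at ωB97M-V/def2-TZVP//B3LYP-D3(BJ)/def2-SVP in the gas phase. The exo meta path comes to a barrier on the exo meta path of 21.4 kcal/mol in electronic energy above the separated molecules at ωB97M-V/def2-TZVP//B3LYP-D3(BJ)/def2-SVP in the gas phase. What does turning the aldehyde round do? With the endo shape kept, going from the endo meta path to the endo para path raises the barrier in electronic energy above the separated molecules at ωB97M-V/def2-TZVP//B3LYP-D3(BJ)/def2-SVP in the gas phase by 1.5 kcal/mol, from 20.4 kcal/mol to 21.9 kcal/mol. Within the para pair, the barrier in electronic energy above the separated molecules at ωB97M-V/def2-TZVP//B3LYP-D3(BJ)/def2-SVP in the gas phase on the endo para path, 21.9 kcal/mol, is lower than that on the exo para path, 23.1 kcal/mol. Over all four, the computed values span a range of 2.7 kcal/mol between the lowest and the highest value of the barrier in electronic energy above the separated molecules at ωB97M-V/def2-TZVP//B3LYP-D3(BJ)/def2-SVP in the gas phase in the series, and the highest barrier in electronic energy above the separated molecules at ωB97M-V/def2-TZVP//B3LYP-D3(BJ)/def2-SVP in the gas phase in the series is 23.1 kcal/mol, on the exo para path.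

Do the products tell the paths apart? For the four bicyclic ethers the energies are, in rising order of the reaction energy in electronic energy between the separate, relaxed molecules of the two sides at ωB97M-V/def2-TZVP//B3LYP-D3(BJ)/def2-SVP in the gas phase: the endo meta path, -11.9 kcal/mol, and the endo para path, -11.7 kcal/mol, and the exo meta path, -11.7 kcal/mol, and the exo para path, -11.5 kcal/mol, about the same.

Does the picture hang on the method? At the level of the geometries the meta pair has a barrier on the endo meta path of 16.9 kcal/mol in electronic energy above the separated molecules at B3LYP-D3(BJ)/def2-SVP in the gas phase and a barrier on the exo meta path of 17.9 kcal/mol in electronic energy above the separated molecules at B3LYP-D3(BJ)/def2-SVP in the gas phase. The para pair has a barrier on the exo para path of 19.3 kcal/mol in electronic energy above the separated molecules at B3LYP-D3(BJ)/def2-SVP in the gas phase and a barrier on the endo para path of 18.1 kcal/mol in electronic energy above the separated molecules at B3LYP-D3(BJ)/def2-SVP in the gas phase.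

What remains is the verdict on the two meta paths. As computed, the barrier in electronic energy above the separated molecules at ωB97M-V/def2-TZVP//B3LYP-D3(BJ)/def2-SVP in the gas phase of the exo meta path and that of the endo meta path lie 1.0 kcal/mol apart, which counts as about the same. On these electronic energies, the endo meta path and the exo meta path lie too close to name a winner.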